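Which bonds have to be made and broken in `C[C:8](=O)[C@@:3]1(C)[CH:6]=[CH:7][C:5](c2ccc(C#N)cc2)=[CH:9]1>>C[C:8](=O)[C@@H:6]1[C:3](C)=[CH:9][C:5](c2ccc(C#N)cc2)=[CH:7]1`? As drawn, from left to right, this step is a [1,5]-sigmatropic shift of an acyl group around a cyclopentadiene ring.

The bond to be made is C8-C6 and the bond to be broken is C8-C3. C8 is the carbonyl carbon of an acetyl group, and it keeps its oxygen and its methyl group on both sides of the arrow. C3 and C6 are ring neighbours, so the acetyl group changes its point of attachment from one ring carbon to the next.

What does each ring atom bear in the reactant? The ring has five carbons: C3, C6, C7, C5 and C9. C3 is the saturated ring carbon, and it bears the acetyl group and a methyl group. C6 and C7 each bear one hydrogen and are joined by a double bond. C5 bears a phenyl ring with a cyano group para to the point of attachment, and it is joined by a double bond to C9. C9 bears one hydrogen and is singly bonded to C3.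

Which ring bonds change their order? C6-C7 drops to a single bond, and C5-C9 drops to a single bond. C3-C9 rises to a double bond, and C7-C5 rises to a double bond.

What do the reacting atoms bear in the product? C6 is now the saturated ring carbon, and it bears the acetyl group and its hydrogen. C3 bears the methyl group and no hydrogen.

On geometries from B3LYP-D3(BJ)/def2-SVP throughout: electronic energies in the gas phase, with barriers from the reactant at its lowest located minimum. +2.9 kcal/mol: by so much this step's barrier moves from B3LYP-D3(BJ)/def2-SVP, 25.7 kcal/mol, to ωB97M-V/def2-TZVP, 28.6 kcal/mol. Of its class 60 steps are computed alike: for them that move has a median of +2.2 kcal/mol, and eight of ten lie between 0.0 kcal/mol and +3.2 kcal/mol: this step lies inside that span. For a next step of this class computed alike: add the class's median to the barrier at B3LYP-D3(BJ)/def2-SVP and allow for 2.2 kcal/mol: so near the sum came to the barrier at ωB97M-V/def2-TZVP in eight of ten or more of these steps. For this step the sum is 27.9 kcal/mol and the barrier at ωB97M-V/def2-TZVP 28.6 kcal/mol: 0.7 kcal/mol apart, within the allowance.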